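The bonds to be made and broken stand in the reaction as drawn, `C/[N:5]=[CH:7]/[CH:6]=[C:3](/c1cccc([N+](=O)[O-])c1)[O:8][C:4](C)=O>>C[N:5](/[CH:7]=[CH:6]\[C:3](c1cccc([N+](=O)[O-])c1)=[O:8])[C:4](C)=O`: N5-C4 forms and O8-C4 breaks. As drawn, from left to right, this step is a 1,5-shift of an acyl group from oxygen to nitrogen. The reactant contains an open chain of five atoms, N5, C7, C6, C3 and O8, in which double and single bonds alternate: N5 and C7 share a double bond, C7 and C6 a single bond, C6 and C3 a double bond, and C3 and O8 a single bond. At one end of this chain stands an enol ester. O8 links C3 to the acetyl group, whose carbonyl carbon C4 also carries a methyl group and a doubly bonded oxygen atom. At the other end stands an imine nitrogen: N5 bears a methyl group as its sole substituent beside C7. Between the two ends, C7 and C6 each carry one hydrogen atom. C3 carries a phenyl ring with a nitro group in the meta position. The formal charges of the molecule, plus on nitrogen and minus on one oxygen atom, lie in this nitro group, and none of its bonds changes in the step. The acetyl group stays intact apart from its link to O8, and the four bonds of the chain change their order. C7-C6 rises to a double bond and C3-O8 rises to a double bond. N5-C7 drops to a single bond and C6-C3 drops to a single bond. In the product, N5 is an amide nitrogen that bears the acetyl group beside its methyl group, O8 is the oxygen atom of an aryl ketone at C3, and a new double bond between C7 and C6 links the amide nitrogen to the ketone carbon. In this class one molecule passes through the saddle point; level, geometries and harmonic frequencies: B3LYP-D3(BJ)/def2-SVP; an ideal gas, 298.15 K, 1 atm; barriers count from the reactant at its lowest located minimum. A Gibbs free energy of activation adds to the electronic barrier the changes in zero-point energy, thermal enthalpy and, times minus the temperature, entropy. 7.5 kcal/mol in electronic energy, 9.8 kcal/mol in free energy: a correction of +2.3 kcal/mol. One molecule keeps its translation and nearly all its rotation: the entropy term alone comes to +3.0 kcal/mol. 96 reactions of the class are counted: their median correction is +2.0 kcal/mol, and four of five run from +1.2 kcal/mol to +2.5 kcal/mol; here it lies inside that range. What to try on a further reaction of the class: add 2.0 kcal/mol, allow a margin of 0.8 kcal/mol; at least four cases in five stayed inside that. This reaction's own sum, 9.5 kcal/mol, misses the computed 9.8 kcal/mol by 0.3 kcal/mol: inside the margin.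

How often such an estimate holds was counted on some computed cases of the class; for further cases it may hold less often.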